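The question is how high the barrier of the step `CC(=O)[CH:9]=[N+:2]=[N-:1].C[C:5](C1CCC1)=[CH2:6]>>CC(=O)[C@H:9]1[N:2]=[N:1][CH2:6][C@@:5]1(C)C1CCC1` is, how long its forming bonds are at the transition state, and where on the path that transition state lies. The forecaster could see the structures, the bonds that change, the level and the medium, but it could see no number of the calculation.

As drawn, from left to right, this step is a 1,3-dipolar cycloaddition of a diazo compound to an alkene. Partner A is `CC(=O)[CH:9]=[N+:2]=[N-:1]`, which bears N1, N2 and C9, and partner B is `[CH2:6]=[C:5](C)C1CCC1`, which bears C5 and C6. C9 carries the acetyl group and is bonded to N2, which is bonded to the terminal N1. C5 carries a methyl group and a cyclobutyl ring, and C6 is the methylene end of the double bond. The new bonds are C9-C5 and N1-C6, which close a ring of five atoms in the product.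

The forecaster reasoned that the acetyl group would withdraw electron density from C9. It argued that the two alkyl groups on C5 would push electron density toward C6. The forecaster expected the fully substituted C5 to make C9-C5 the harder bond to form. From these points the forecaster inferred that N1-C6 should be clearly shorter than C9-C5 at the transition state. The forecaster judged that the readiness of diazo compounds to add to alkenes should keep the barrier down. It reasoned that the quaternary centre forming at C5 would push the barrier up, and it thought that the mismatch between the dipole carbon and the alkene would do the same. The forecaster concluded that the transition state would be early on the path, because both forming bonds should still be long.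

In the calculation, the path runs in one stage, and the saddle point on it has a single imaginary frequency of 447i cm-1. The reacting atoms form a ring of five atoms there, and the carbonyl group on C9 is s-trans. The optimised structure has a C9-C5 distance of 2.29 Å at the transition state. The forecast of 2.45 Å for C9-C5 was 0.16 Å too long. At the methylene end, the same structure shows an N1-C6 distance of 2.13 Å. The forecast of 2.20 Å for N1-C6 was 0.07 Å too long, which counts as a hit. The ring of the product carries a C9-C5 distance of 1.56 Å at the product end of the path and an N1-C6 distance of 1.48 Å.

Bond orders are Wiberg bond orders in the IAO basis and charges are IAO charges, at B3LYP-D3(BJ)/def2-SVP. The forming bonds show a C9-C5 bond order of 0.33 at the transition state and an N1-C6 bond order of 0.39. Among the bonds already present stand a C9-N2 bond order of 1.20, a C5-C6 bond order of 1.49 and an N2-N1 bond order of 2.25. C9-C5 has made 35% of its change in bond order, and N1-C6 has made 39% of its change in bond order. The two forming bonds have made 37% of their change in bond order on average, and at the transition state, N1-C6 and C9-C5 are about equally far along. In the mode itself, C9-C5 makes up 53% of the stretching of the two forming bonds in the imaginary mode, and N1-C6 makes up 47% of the stretching of the two forming bonds in the imaginary mode. The structure has a synchronicity of 0.94 at the transition state. The blind forecast that the transition state would be early holds: the saddle point is early.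

Partner A offers the HOMO of partner A at -6.9 eV at B3LYP-D3(BJ)/def2-SVP and the LUMO of partner A at -2.2 eV at B3LYP-D3(BJ)/def2-SVP. Partner B offers the HOMO of partner B at -6.6 eV at B3LYP-D3(BJ)/def2-SVP and the LUMO of partner B at 0.5 eV at B3LYP-D3(BJ)/def2-SVP. The gap from the HOMO of partner B to the LUMO of partner A at B3LYP-D3(BJ)/def2-SVP, 4.5 eV, is smaller than the gap from the HOMO of partner A to the LUMO of partner B at B3LYP-D3(BJ)/def2-SVP, 7.4 eV. Between the partners, partner A has taken up 0.03 e of charge at the transition state, and partner B has given up 0.03 e of charge at the transition state.

The cost of reaching the saddle point comes next. What follows is electronic energy at B3LYP-D3(BJ)/def2-TZVP on geometries from B3LYP-D3(BJ)/def2-SVP in the gas phase, with each barrier counted from the separated molecules, wherever nothing else is named. The electronic distortion energy of partner B at B3LYP-D3(BJ)/def2-SVP in the gas phase, 11.4 kcal/mol, is smaller than that of partner A, 26.4 kcal/mol. Against this stands an electronic interaction energy of -21.1 kcal/mol between the two distorted partners at the transition state at B3LYP-D3(BJ)/def2-SVP in the gas phase. For the step as a whole, the calculation places a reaction energy of -18.2 kcal/mol at B3LYP-D3(BJ)/def2-TZVP//B3LYP-D3(BJ)/def2-SVP in the gas phase, in electronic energy, between the separate, relaxed molecules of the two sides. How high is the barrier itself? One set of structures, the saddle point and the minima on both sides as optimised at B3LYP-D3(BJ)/def2-SVP, gives a barrier in electronic energy above the separated molecules in the gas phase of 16.6 kcal/mol at B3LYP-D3(BJ)/def2-SVP, 15.0 kcal/mol at B3LYP-D3(BJ)/6-31G(d), 19.3 kcal/mol at PBE0-D3(BJ)/def2-TZVP, 21.3 kcal/mol at ωB97M-V/def2-TZVP and 20.3 kcal/mol at B3LYP-D3(BJ)/def2-TZVP. The blind forecast of 18.0 kcal/mol for the barrier in electronic energy above the separated molecules at B3LYP-D3(BJ)/def2-TZVP//B3LYP-D3(BJ)/def2-SVP in the gas phase was 2.3 kcal/mol too low. This step's reaction energy is better taken from ωB97M-V/def2-TZVP, which on the same geometries gives -30.6 kcal/mol.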